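Reactant `[CH2:5]=[CH:4][CH2:11][O:3][c:13]1[cH:1][cH:6][c:7](-c2cccnc2)[cH:10][cH:9]1`, as drawn: the six-membered carbon ring carries O3 on C13, and O3 carries the allyl chain, C11 then C4 then C5, with the double bond between C4 and C5. Next to C13 sits C1, a ring carbon bearing only hydrogen. Across the ring from C13 sits C7, which carries the pyridine ring. C6 lies between C7 and C1; C9 and C10 fill the other side.

Product `[CH2:11]=[CH:4][CH2:5][C@@H:1]1[CH:6]=[C:7](c2cccnc2)[CH:10]=[CH:9][C:13]1=[O:3]`: C1 now carries a hydrogen and the allyl chain, attached through C5, and C11 has become the terminal methylene. C13 is a carbonyl carbon, and the pyridine ring stays on C7.

One bond forms, C1-C5, and one breaks, O3-C11. The others follow the drawing: C13-O3, C11-C4, C6-C7 and C10-C9 each rise to a double bond, while C4-C5, C1-C13 and C1-C6 each drop to a single bond. The transition state has a chair shape: six of the labelled atoms form its ring, and a bond that changes lies outside it.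

A note for the numbers further down: bond orders are Wiberg bond orders in the IAO basis.

From the structures one would expect a pericyclic shift. The forecaster reasoned that it would run in a single concerted stage with no intermediate. The forecaster argued that the ring would have to give up part of its aromatic stabilisation on the way up. That cost was thought to be what drives the barrier. The forecaster guessed a value for that barrier from the structures alone.

The forecaster reasoned that O3-C11 would be weak relative to the forming C1-C5. It reasoned that breaking O3-C11 would gain allyl delocalization, so O3-C11 should run ahead of C1-C5 at the transition state. The forecaster pictured a partly dearomatized ring with a largely broken O3-C11 and a still long C1-C5. It concluded that the transition state would be late.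

Now the path itself, with the convention spelled out once: the level is B3LYP-D3(BJ)/def2-SVP in the gas phase and the energies are given in electronic energy, unless something else is named; a barrier is counted from the minimum at the reactant end of the path.

The thing to look at in the molecule is the pair of contacts, C5 facing C1 and C11 still attached to O3. 4% into the stretch of the path in which the bonds change, the electronic energy at B3LYP-D3(BJ)/def2-SVP in the gas phase stands at 13.4 kcal/mol above the minimum at the reactant end of the path; C1-C5 is 2.61 Å long (bond order 0.05), O3-C11 is 1.51 Å long (0.86).

Next stop is the top of the climb, and the same two contacts are the thing to read. 54% into that stretch the energy stands at 34.3 kcal/mol; C1-C5 is 2.21 Å long (bond order 0.36), O3-C11 is 2.16 Å long (0.27).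

How high is that top? The climb comes out as a 34.3 kcal/mol barrier in electronic energy above the minimum at the reactant end of the path at B3LYP-D3(BJ)/def2-SVP in the gas phase. Beside it stands a 40.2 kcal/mol barrier in electronic energy above the minimum at the reactant end of the path at ωB97M-V/def2-TZVP//B3LYP-D3(BJ)/def2-SVP in the gas phase. The blind forecast of 33.0 kcal/mol for the barrier in electronic energy above the minimum at the reactant end of the path at B3LYP-D3(BJ)/def2-SVP in the gas phase lies 1.3 kcal/mol under the calculated value and counts as a hit.

Where does the transition state lie? The transition state lies at 54% of the stretch of the path in which the bonds change. As for its position, the blind forecast that the transition state would be late does not hold: judged by how far the bond changes have come, the transition state is central.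

Do the bonds change together or one after the other? For each of the two, the place to read is the point where it is midway through its change. O3-C11 is half changed at 38% of the stretch of the path in which the bonds change, and C1-C5 is half changed at 63% of that stretch. O3-C11 is further along than C1-C5 at the transition state. Turning to the sequence, the blind forecast that O3-C11 would change before C1-C5 along the path holds: along the path C1-C5 lags behind O3-C11. The forecast that the path would run in one stage holds: along the path the bonds change in one stage.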